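Which groups sit on the reacting atoms? The dipole `C[N+:1](=[CH2:6])[CH2-:7]` has a methyl group on its middle atom N1, which bears the positive charge. Its end carbons C6 and C7 carry hydrogen and nothing else, with the negative charge drawn on C7. The alkene `CCC/[CH:3]=[CH:2]\C` has a methyl group on C2 and a propyl group on C3, drawn cis to each other. Each alkene carbon holds one hydrogen and one alkyl group, which gives the alkene two different ends.

Which bonds must change? The reaction as drawn is `C[N+:1](=[CH2:6])[CH2-:7].CCC/[CH:3]=[CH:2]\C>>CCC[C@H:3]1[CH2:7][N:1](C)[CH2:6][C@H:2]1C`. Two new bonds form: C6-C2 puts one methylene end of the dipole on the carbon with the methyl group, and C7-C3 puts the other methylene end on the carbon with the propyl group. C6-N1 drops to a single bond, and C2-C3 drops to a single bond. The three atoms of the dipole and the two alkene carbons close into a ring of five atoms, with the methyl group still on N1.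

What separates the two paths? The bonds are the same on both, and the paths go by name: exo leads to `CCC[C@H:3]1[CH2:7][N:1](C)[CH2:6][C@H:2]1C`, endo to `CCC[C@@H:3]1[CH2:7][N:1](C)[CH2:6][C@@H:2]1C`. The two drawings hold the same atoms in the same sequence and differ in the stereo marks at C2 and C3. They are mirror images, and each path gives both enantiomers, so the hand drawn is arbitrary and does not separate the paths.

What would one expect from the structures alone? The forecaster reasoned that the bare dipole would offer no conjugating group to the alkyl groups of the alkene. It thought that the endo approach would fold those groups in toward the nitrogen and its methyl group and bring them into mild contact there. The forecaster assumed that the exo approach would send them outward into empty space. The forecaster judged that the forming bonds themselves would look nearly identical in the two geometries. The forecaster expected that the two barriers would be close, with the exo path slightly lower because it would avoid those contacts.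

Unless the sentence names something else, read every energy as electronic energy at ωB97M-V/def2-TZVP on geometries from B3LYP-D3(BJ)/def2-SVP in the gas phase and every barrier as measured from the separated molecules. On the order of the two paths, the blind forecast that the exo path would have the lower barrier holds: the barrier in electronic energy above the separated molecules at ωB97M-V/def2-TZVP//B3LYP-D3(BJ)/def2-SVP in the gas phase on the endo path, 2.7 kcal/mol, is higher than that on the exo path, 1.0 kcal/mol. The blind forecast of 1.5 kcal/mol for the gap by which the exo path would lie below the other, both barriers taken in electronic energy above the separated molecules at ωB97M-V/def2-TZVP//B3LYP-D3(BJ)/def2-SVP in the gas phase, came out 0.2 kcal/mol too small, which counts as a hit.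

What do the two saddle points look like? For the progress of the bonds, bond orders are Wiberg bond orders in the IAO basis, at B3LYP-D3(BJ)/def2-SVP. Take the exo structure: C7-C3 at the exo transition state, 2.54 Å, is longer than C6-C2, 2.48 Å. In terms of progress, at the exo transition state, C6-C2 and C7-C3 are about equally far along. Now the endo structure: C6-C2 at the endo transition state, 2.47 Å, and C7-C3, 2.46 Å, are about the same. For this structure, C6-C2 and C7-C3 are about equally far along at the endo transition state.

Where on the path do these structures stand? The transition state is early in both paths.

What do the two saddle points share, and where do they part? The two paths are about the same in the C6-C2 distance, the share of its change in bond order that C6-C2 has made and the share of its change in bond order that C7-C3 has made, all at the transition state. The one distance that sets them apart comes next: C7-C3 at the exo transition state, 2.54 Å, is longer than that bond at the endo transition state, 2.46 Å.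

What separates the two paths in energy? In the calculation, the barrier in electronic energy above the separated molecules at ωB97M-V/def2-TZVP//B3LYP-D3(BJ)/def2-SVP in the gas phase of the endo path lies 1.7 kcal/mol above that of the exo path. With that gap, the exo path is favoured over the endo path, of the paths computed. The calculation that supplied the geometries gives a barrier on the exo path of -1.6 kcal/mol in electronic energy above the separated molecules at B3LYP-D3(BJ)/def2-SVP in the gas phase. Beside it stands a barrier on the endo path of -0.6 kcal/mol in electronic energy above the separated molecules at B3LYP-D3(BJ)/def2-SVP in the gas phase.

What of the two ring products? Turning to them, the reaction energy in electronic energy between the separate, relaxed molecules of the two sides at ωB97M-V/def2-TZVP//B3LYP-D3(BJ)/def2-SVP in the gas phase on the exo path, -72.0 kcal/mol, and that on the endo path, -72.0 kcal/mol, are about the same.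

And the C7-C3 distance at the transition state, does it go along with the barrier?

In this pair the lower barrier in electronic energy above the separated molecules at ωB97M-V/def2-TZVP//B3LYP-D3(BJ)/def2-SVP in the gas phase goes with the longer C7-C3 distance at the transition state.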